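`C/[N:5]=[CH:9]/[O:8][C:2](=O)c1ccc(F)cc1>>C[N:5]([CH:9]=[O:8])[C:2](=O)c1ccc(F)cc1`

`C/[N:5]=[CH:9]/[O:8][CH:2]=O>>C[N:5]([CH:9]=[O:8])[CH:2]=O`

As drawn, from left to right, either reaction is a Mumm rearrangement.

Common to the 4-fluorophenyl member and the hydrogen member is the reacting chain: a methyl group on N5, a double bond from N5 to C9, a hydrogen atom on C9, a single bond from C9 to O8, and a single bond from O8 to the carbonyl carbon C2. Each reactant has an open reacting chain, with its acyl group on oxygen. In both reactions N5-C2 forms and O8-C2 breaks, which transfers the acyl group from O8 to N5. In the same step C9-O8 rises to a double bond and C9-N5 drops to a single bond. The one group that differs stands on C2, directly on the atom shared by the forming bond and the breaking bond. In the 4-fluorophenyl member C2 bears a benzene ring with fluorine para to the point of attachment; in the hydrogen member C2 bears a hydrogen atom. The carbonyl oxygen remains on C2 in both. Each product is an imide in which N5 bears three groups: the methyl group, the formyl group made of C9 and O8, and the acyl group at C2. In the 4-fluorophenyl member that acyl group carries the fluorinated benzene ring on C2; in the hydrogen member it is a formyl group as well.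

Both members' barriers are counted from the reactant at its lowest located minimum; no lower barrier is named where the two lie within 1.0 kcal/mol; every barrier below is an electronic energy in the gas phase; one set of geometries, from B3LYP-D3(BJ)/def2-SVP, serves both levels. The 4-fluorophenyl member comes to a barrier of 24.8 kcal/mol at B3LYP/def2-SVP, the hydrogen member to one of 23.0 kcal/mol; the gap is 1.8 kcal/mol, and the lower barrier is the hydrogen member's. For the 4-fluorophenyl member the barrier at B3LYP-D3(BJ)/def2-SVP is 22.9 kcal/mol, for the hydrogen member it is 22.8 kcal/mol, a gap of 0.1 kcal/mol: too close to call. The barriers move by -1.9 kcal/mol for the 4-fluorophenyl member and by -0.2 kcal/mol for the hydrogen member between B3LYP/def2-SVP and B3LYP-D3(BJ)/def2-SVP; the hydrogen member's barrier less the 4-fluorophenyl member's makes a gap of -1.8 kcal/mol before the change and of -0.1 kcal/mol after, a move of 1.7 kcal/mol. Over 136 counted pairs, made of 109 reactions of this class, the median size of a barrier's move is 1.3 kcal/mol, that of a gap's move 0.6 kcal/mol; 1.4 kcal/mol or less is the move of eight gaps in ten; among the 92 pairs with a called gap at B3LYP/def2-SVP the order is the same at B3LYP-D3(BJ)/def2-SVP for 67, the other way round for none and too close to call for 25; this pair is one of those counted. With a further pair of the class in view, take the gap at B3LYP/def2-SVP as the estimate of the gap at B3LYP-D3(BJ)/def2-SVP, usually to within 1.4 kcal/mol; the barriers themselves move at least twice as far: 1.3 kcal/mol in the median against 0.6 kcal/mol; these numbers leave aside how near either level comes to the truth. With 1.7 kcal/mol, the move of this pair's gap lies beyond the allowance of 1.4 kcal/mol; the hydrogen member has the lower barrier at B3LYP/def2-SVP; at B3LYP-D3(BJ)/def2-SVP the two are too close to call.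

How often such an estimate holds was counted on some computed cases of the class; for further cases it may hold less often.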